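Both molecules carry a silyl group and a methyl group on nitrogen, and a carbonyl group on that same nitrogen. The hydrogen member is drawn as `C[N:8]([SiH3:3])[CH:1]=[O:7]>>C/[N:8]=[CH:1]/[O:7][SiH3:3]`, and the 4-pyridyl member starts from `C[N:8]([SiH3:3])[C:1](=[O:7])c1ccncc1`. In both, N8 is bonded to the methyl group, to Si3 and to C1. O7 is the carbonyl oxygen on C1. The silyl group travels from N8 to O7: Si3-O7 forms and Si3-N8 breaks. In the product N8-C1 has risen to a double bond and C1-O7 has dropped to a single bond.

What has been changed, and where does it sit? The third group on C1 is a hydrogen in one member and a 4-pyridyl ring in the other. C1 itself forms no bond to silicon and breaks none. It is bonded to both N8 and O7, the two atoms between which silicon moves. The varied group therefore sits next to the atoms that gain and lose a bond to Si3.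

What should that group do to the barrier? The forecaster reasoned that a hydrogen on C1 would put no burden on the transition state. It expected a pyridyl ring to twist out of conjugation or to come into contact with the methyl group and the migrating silyl group, and either choice should cost energy. The forecaster thought that the ring would also conjugate with the carbonyl and lower the reactant. It reasoned that C1 would carry partial positive character at the transition state, and that an electron-withdrawing ring would give no help there. The forecaster concluded that the hydrogen member should have the lower barrier, and it guessed a definite gap between the two.

What follows is electronic energy at ωB97M-V/def2-TZVP on geometries from B3LYP-D3(BJ)/def2-SVP in the gas phase wherever nothing else is named, with each barrier counted from the reactant at its lowest located minimum. The blind forecast that the hydrogen member would have the lower barrier does not hold: the barrier in electronic energy above the reactant at its lowest located minimum at ωB97M-V/def2-TZVP//B3LYP-D3(BJ)/def2-SVP in the gas phase for the hydrogen member, 13.9 kcal/mol, is higher than that for the 4-pyridyl member, 10.8 kcal/mol. As for the size of the gap, the blind forecast of 1.5 kcal/mol for the gap by which the hydrogen member would lie below the other, both barriers taken in electronic energy above the reactant at its lowest located minimum at ωB97M-V/def2-TZVP//B3LYP-D3(BJ)/def2-SVP in the gas phase, came out 4.6 kcal/mol too large.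

What, then, does the group on C1 do to the barrier? The barrier in electronic energy above the reactant at its lowest located minimum at ωB97M-V/def2-TZVP//B3LYP-D3(BJ)/def2-SVP in the gas phase of the 4-pyridyl member lies 3.1 kcal/mol below that of the hydrogen member.

Now the transition states themselves. The question goes to Si3-O7, the bond forming at the oxygen on C1, and then to Si3-N8, the bond breaking at the nitrogen on C1. The bond orders are of Wiberg's kind, in the IAO basis, at B3LYP-D3(BJ)/def2-SVP. For both bonds, the two members are about the same in the Si3-O7 distance, the Si3-N8 distance, the share of its change in bond order that Si3-O7 has made and the share of its change in bond order that Si3-N8 has made, all at the transition state. On the path, the transition state is central in both members.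

Where does the step end? Each member arrives with Si3 on O7 and a double bond between N8 and C1. The reaction energy in electronic energy between the separate, relaxed molecules of the two sides at ωB97M-V/def2-TZVP//B3LYP-D3(BJ)/def2-SVP in the gas phase for the hydrogen member, 2.6 kcal/mol, and that for the 4-pyridyl member, 2.9 kcal/mol, are about the same.

And the pair of barriers at the level that supplied the geometries? The barrier in electronic energy above the reactant at its lowest located minimum at B3LYP-D3(BJ)/def2-SVP in the gas phase for the hydrogen member, 16.5 kcal/mol, is higher than that for the 4-pyridyl member, 12.5 kcal/mol.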